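The anion `[CH3:7][C:1](=O)[N-:6][O:5][C:8](C)=O` carries a methyl group, C7, on the carbonyl carbon C1, and C1 is joined to the negatively charged nitrogen N6. N6 is bonded in turn to O5, and O5 bears an acetyl group through its carbonyl carbon C8. The drawing alone fixes what has to change in the step `C[C:8](=O)[O:5][N-:6][C:1](=O)[CH3:7]>>O=[C:1]=[N:6][CH3:7].C[C:8](=O)[O-:5]`.

As drawn, from left to right, this step is a Lossen rearrangement of an O-acyl hydroxamate anion to an isocyanate and a carboxylate ion.

As drawn, C7-N6 forms, C7-C1 breaks and N6-O5 breaks. C1-N6 rises to a double bond. The two species at the far side are `CN=C=O` and `CC(=O)[O-]`.

What energies should such a change carry? The forecaster reasoned that N6, with its negative charge, would be the natural site to receive the migrating carbon. It reasoned that the acetyl group on O5 would make that oxygen an excellent leaving group. The departing carboxylate was expected to be well stabilised and well solvated. Both features should lower the barrier. The forecaster thought that the methyl group would work against them because it would offer no pi system or lone pair to support the bridged transition state. The reaction energy was expected to be clearly negative. The forecaster reasoned that strong cumulated double bonds would form in the isocyanate and that the weak nitrogen-oxygen bond would be gone. It also argued that the charge would move from a nitrogen onto a symmetric carboxylate.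

The numbers need a stated footing. The level is ωB97M-V/def2-TZVP//B3LYP-D3(BJ)/ma-def2-SVP (with p functions on hydrogen) in a conductor-like polarizable continuum model of water and the energies are given in electronic energy, unless something else is named; a barrier is counted from the reactant at its lowest located minimum; the geometries were optimised in that medium too.

Counted that way, the climb from the reactant comes out as a 31.3 kcal/mol barrier in electronic energy above the reactant at its lowest located minimum at ωB97M-V/def2-TZVP//B3LYP-D3(BJ)/ma-def2-SVP (with p functions on hydrogen) in a conductor-like polarizable continuum model of water.

The blind forecast of 24.0 kcal/mol for the barrier in electronic energy above the reactant at its lowest located minimum at ωB97M-V/def2-TZVP//B3LYP-D3(BJ)/ma-def2-SVP (with p functions on hydrogen) in a conductor-like polarizable continuum model of water came out 7.3 kcal/mol too low.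

The minimum at the reactant end of the path offers a second starting point. Counted from there, the step shows a 30.5 kcal/mol barrier in electronic energy above the minimum at the reactant end of the path at ωB97M-V/def2-TZVP//B3LYP-D3(BJ)/ma-def2-SVP (with p functions on hydrogen) in a conductor-like polarizable continuum model of water.

The choice of functional is the other thing that can be varied on one set of structures.

Keeping the structures of the saddle point and of the minima on both sides as B3LYP-D3(BJ)/ma-def2-SVP (with p functions on hydrogen) gave them, the barrier in electronic energy above the reactant at its lowest located minimum in a conductor-like polarizable continuum model of water is 28.8 kcal/mol at B3LYP-D3(BJ)/ma-def2-SVP (with p functions on hydrogen), 32.2 kcal/mol at M06-2X/def2-TZVP, 30.5 kcal/mol at PBE0-D3(BJ)/def2-TZVP, 30.6 kcal/mol at ωB97X-D/def2-TZVP and 31.3 kcal/mol at ωB97M-V/def2-TZVP.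

Where the step leads is the last question. It closes with a reaction energy of -27.4 kcal/mol in electronic energy between the minima at the two ends of the path at ωB97M-V/def2-TZVP//B3LYP-D3(BJ)/ma-def2-SVP (with p functions on hydrogen) in a conductor-like polarizable continuum model of water.

The calculation also holds a reaction energy of -32.3 kcal/mol in electronic energy between the minima at the two ends of the path at B3LYP-D3(BJ)/ma-def2-SVP (with p functions on hydrogen) in a conductor-like polarizable continuum model of water.

A further count gives a reaction energy of -23.5 kcal/mol in electronic energy between the separate, relaxed molecules of the two sides at ωB97M-V/def2-TZVP//B3LYP-D3(BJ)/ma-def2-SVP (with p functions on hydrogen) in a conductor-like polarizable continuum model of water.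

The blind forecast of -28.0 kcal/mol for the reaction energy in electronic energy between the separate, relaxed molecules of the two sides at ωB97M-V/def2-TZVP//B3LYP-D3(BJ)/ma-def2-SVP (with p functions on hydrogen) in a conductor-like polarizable continuum model of water came out 4.5 kcal/mol too low.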